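Let us put one member on the board, the cyclopropyl one, `CC(C)(C)[N+:4](=[CH2:7])[O-:5].C1CC1[C:9]#[CH:8]>>CC(C)(C)[N:4]1[CH2:7][C:9](C2CC2)=[CH:8][O:5]1`, and name the bonds that have to be made and broken. Two bonds form, C7-C9 and O5-C8, and none breaks. The drawing also shows changes in bonds that stay: C7-N4 drops to a single bond, and C9-C8 goes from a triple bond on the left to a double bond on the right.

Now we read the partners atom by atom. In `CC(C)(C)[N+:4](=[CH2:7])[O-:5]`, N4 bears a tert-butyl group, a double bond to the methylene carbon C7 and a single bond to O5. N4 carries the positive formal charge and O5 the negative one. In `C1CC1[C:9]#[CH:8]`, the triple bond runs from C8, which bears a hydrogen, to C9, which bears the cyclopropyl group. At the transition state the reacting atoms form a ring of five atoms: N4, C7, C9, C8 and O5. That ring stays in the product, `CC(C)(C)[N:4]1[CH2:7][C:9](C2CC2)=[CH:8][O:5]1`, where C9 is joined to C7 and C8 is joined to O5.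

All four members share this nitrone and this closure of the ring. The tert-butyl group on N4 is the same throughout, and C8 keeps its hydrogen in every member. What differs is one group, and it stands directly on C9, a reacting atom. Beside the cyclopropyl partner we write three others: the methoxymethyl partner `C#CCOC`, the ethyl partner `C#CCC` and the 2-thienyl partner `C#Cc1cccs1`.

The drawing gives us two ways of sorting them. By the shape of the group, the cyclopropyl and 2-thienyl members carry a ring on C9, a three-membered ring of carbon in the one and a five-membered ring with a sulfur atom in the other, while the methoxymethyl and ethyl members carry an open chain. By the atom next to C9, the methoxymethyl and ethyl members have a methylene carbon there, the cyclopropyl member has a ring carbon with one hydrogen, and the 2-thienyl member has a ring carbon bonded to the sulfur. Along the chain, the methoxymethyl group has an oxygen behind its methylene carbon, and the ethyl group ends in a methyl group.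

Three questions go on the board. How high is the climb to each transition state? How far have C7-C9 and O5-C8 come at the top? And which quantity changes from member to member along with the climb: does the series sort by the ring on C9, by the atom next to C9, or by something that the drawing leaves open?

Take the climb. Unless something else is named, barriers are counted from the separated molecules and given in electronic energy, in the gas phase, at ωB97M-V/def2-TZVP//B3LYP-D3(BJ)/def2-SVP. With that settled, the calculation ranks the four additions, in rising order of the barrier in electronic energy above the separated molecules at ωB97M-V/def2-TZVP//B3LYP-D3(BJ)/def2-SVP in the gas phase: the methoxymethyl member, 12.2 kcal/mol, and the 2-thienyl member, 12.8 kcal/mol, about the same; the cyclopropyl member, 15.1 kcal/mol, and the ethyl member, 15.3 kcal/mol, about the same. The board now carries a range of 3.1 kcal/mol between the lowest and the highest value of the barrier in electronic energy above the separated molecules at ωB97M-V/def2-TZVP//B3LYP-D3(BJ)/def2-SVP in the gas phase in the series.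

Where on the path do these saddle points stand? For everything on bonds and atoms from here on, the charges are IAO charges and the bond orders are of Wiberg's kind, in the IAO basis, at B3LYP-D3(BJ)/def2-SVP. The transition state is early in all four members. How far have the forming bonds come in each? The two forming bonds have made 32% of their change in bond order on average at the transition state of the cyclopropyl member, and the two forming bonds have made 33% of their change in bond order on average at the transition state of the methoxymethyl member. For the other two partners on the board, the two forming bonds have made 33% of their change in bond order on average at the transition state of the ethyl member, and the two forming bonds have made 33% of their change in bond order on average at the transition state of the 2-thienyl member.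

Let us take one quantity at a time, beginning with a distance. What separates C7 from C9 at the transition state? In rising order of the length of C7-C9 at the transition state: the ethyl member, 2.15 Å, and the methoxymethyl member, 2.15 Å, and the cyclopropyl member, 2.17 Å, about the same; the 2-thienyl member, 2.25 Å.

Next, how evenly do the two new bonds change? In rising order of the synchronicity at the transition state: the ethyl member, 0.90, and the cyclopropyl member, 0.92, and the methoxymethyl member, 0.93, about the same; the 2-thienyl member, 0.99. Bond by bond, C7-C9 and O5-C8 are about equally far along at the transition state of the methoxymethyl member, and at the transition state of the 2-thienyl member, O5-C8 and C7-C9 are about equally far along.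

Now the reaction energies. In rising order of the reaction energy in electronic energy between the separate, relaxed molecules of the two sides at ωB97M-V/def2-TZVP//B3LYP-D3(BJ)/def2-SVP in the gas phase: the methoxymethyl member, -51.3 kcal/mol; the 2-thienyl member, -50.1 kcal/mol; the cyclopropyl member, -48.0 kcal/mol, and the ethyl member, -47.6 kcal/mol, about the same. Does the reaction energy go along with the barrier here? Among the four members, in every pair that differs in both, the lower barrier in electronic energy above the separated molecules at ωB97M-V/def2-TZVP//B3LYP-D3(BJ)/def2-SVP in the gas phase goes with the lower reaction energy between the separate, relaxed molecules of the two sides.

We turn now to the atoms of the ring at the transition state, taking them one at a time. O5 is the atom that takes up the new bond to C8. The optimised structures have O5 with a charge of -0.43 e at the transition state of the cyclopropyl member and O5 with a charge of -0.43 e at the transition state of the methoxymethyl member. Beside them we write O5 with a charge of -0.43 e at the transition state of the ethyl member and O5 with a charge of -0.41 e at the transition state of the 2-thienyl member.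

C8 is the carbon that keeps its hydrogen. On the board it reads C8 with a charge of -0.17 e at the transition state of the cyclopropyl member and C8 with a charge of -0.15 e at the transition state of the methoxymethyl member. Next to these stand C8 with a charge of -0.17 e at the transition state of the ethyl member and C8 with a charge of -0.13 e at the transition state of the 2-thienyl member.

Then comes C9, the carbon that carries the group. In rising order of the charge on C9 at the transition state: the 2-thienyl member, -0.12 e, and the methoxymethyl member, -0.12 e, about the same; the cyclopropyl member, -0.09 e, and the ethyl member, -0.08 e, about the same. Does the charge on C9 go along with the barrier here? Among the four members, in every pair that differs in both, the lower barrier in electronic energy above the separated molecules at ωB97M-V/def2-TZVP//B3LYP-D3(BJ)/def2-SVP in the gas phase goes with the more negative charge on C9 at the transition state.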